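Student: I have seen several numbers quoted as the barrier for one and the same saddle point of this step, so which one is the barrier?

Tutor: Let us start from the drawing, `C[C:8]1(C)[CH:3]=[C:2](c2ccc(Br)cc2)[CH:9]=[CH:1][S:5]1>>C[C:8](C)=[CH:3]/[C:2](c1ccc(Br)cc1)=[CH:9]\[CH:1]=[S:5]`. C8 is the saturated ring carbon. It carries two methyl groups and is bonded to S5 and to C3. C3 bears one hydrogen, and its neighbour C2 carries a phenyl ring with bromine opposite the point of attachment. C2 is also joined to C9, C9 to C1, and C1 to S5. The ring of the reactant has six atoms. Now compare the two sides. S5-C8 breaks. S5-C1, C8-C3 and C2-C9 each rise to a double bond, while C3-C2 and C9-C1 each drop to a single bond. As drawn, from left to right, this step is a six-electron ring opening of a 2H-thiopyran, in which the bond from sulfur to the saturated ring carbon breaks, to an open-chain thiocarbonyl compound with a cis middle double bond.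

That leaves some open questions. How high is the saddle point? From which minimum is the height counted? What becomes of the number when the geometries stay and the level of theory changes? And where does the step lead?

We need a common convention before any number. What follows is electronic energy at ωB97M-V/def2-TZVP on geometries from B3LYP-D3(BJ)/def2-SVP in the gas phase wherever nothing else is named, with each barrier counted from the reactant at its lowest located minimum. On that footing, the calculation finds for this step a barrier in electronic energy above the reactant at its lowest located minimum at ωB97M-V/def2-TZVP//B3LYP-D3(BJ)/def2-SVP in the gas phase that comes to 32.0 kcal/mol.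

Now look at the starting point of the count. The path has a minimum of its own at its reactant end, and that minimum can serve as the zero. The same saddle point then has a barrier in electronic energy above the minimum at the reactant end of the path at ωB97M-V/def2-TZVP//B3LYP-D3(BJ)/def2-SVP in the gas phase that comes to 31.3 kcal/mol.

Next, keep the structures as they are and change only the level of theory. Side by side, the barrier in electronic energy above the reactant at its lowest located minimum in the gas phase, always with the saddle point and the minima on both sides as optimised at B3LYP-D3(BJ)/def2-SVP, comes to 23.6 kcal/mol at B3LYP-D3(BJ)/def2-SVP, 22.9 kcal/mol at B3LYP/6-31G(d), 28.5 kcal/mol at PBE0-D3(BJ)/def2-TZVP and 32.0 kcal/mol at ωB97M-V/def2-TZVP. Each of these can be set against the level that produced the geometries. Take the first comparison: in electronic energy in the gas phase, the change from B3LYP-D3(BJ)/def2-SVP to B3LYP/6-31G(d)//B3LYP-D3(BJ)/def2-SVP moves the barrier, counted from the reactant at its lowest located minimum, by 0.7 kcal/mol, which counts as about the same. The next comparison is of the same kind: in electronic energy in the gas phase, the change from B3LYP-D3(BJ)/def2-SVP to PBE0-D3(BJ)/def2-TZVP//B3LYP-D3(BJ)/def2-SVP raises the barrier, counted from the reactant at its lowest located minimum, by 4.9 kcal/mol.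

Finally, let us go on past the saddle point to the open chain. This path has a reaction energy of 22.3 kcal/mol in electronic energy between the minima at the two ends of the path at ωB97M-V/def2-TZVP//B3LYP-D3(BJ)/def2-SVP in the gas phase. The calculation also returns a reaction energy of 15.8 kcal/mol in electronic energy between the minima at the two ends of the path at B3LYP-D3(BJ)/def2-SVP in the gas phase.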